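Which bonds have to be made and broken in `O[CH:6]1[O:9][CH2:3][CH2:2]1>>O[CH:6]=[O:9].[CH2:3]=[CH2:2]`? In this step, as in every member of its class, a carbon-carbon bond breaks, a carbon-oxygen bond breaks, a carbon-carbon single bond becomes a double bond and a carbon-oxygen single bond becomes a double bond; the members are steps that start from one molecule, all from two public data sets and recomputed here. In the steps of one class the same bonds change and the same ones share an atom; the members have at most 9 non-hydrogen atoms. What does that look like on the labels? The reactant `O[CH:6]1[O:9][CH2:3][CH2:2]1` is a saturated ring, an oxetane with a hydroxyl group on it: C6, O9, C3 and C2 in turn, closed by the bond from C2 back to C6. You can see that C6 carries a hydroxyl group and one hydrogen and is bonded to two oxygens, while C3 and C2 are methylene groups and O9 is the ring oxygen. Where does the ring open? C6-C2 breaks and C3-O9 breaks; these two bonds share no atom, and the ring comes apart into two fragments. Does any bond join atoms that were apart in the reactant? No: both double bonds lie between atoms already bonded. C3-C2 rises to a double bond and C6-O9 rises to a double bond. The two methylene groups now make up ethene, `C=C`, and C6, now bearing O9 as a carbonyl oxygen, belongs to formic acid, `O=CO`. Counted from the minimum at the reactant end of the path: electronic energies, gas phase, geometries from B3LYP-D3(BJ)/def2-SVP throughout. At B3LYP-D3(BJ)/def2-SVP this step's barrier is 51.2 kcal/mol, at ωB97M-V/def2-TZVP 53.9 kcal/mol: a move by +2.7 kcal/mol. Of its class 99 steps are computed alike: for them that move has a median of +3.8 kcal/mol, and eight of ten lie between +1.7 kcal/mol and +5.4 kcal/mol: this step lies inside that span. For a next step computed alike expect the barrier at ωB97M-V/def2-TZVP within 2.1 kcal/mol of its barrier at B3LYP-D3(BJ)/def2-SVP plus the class's median: of the steps counted, eight of ten or more bear that out. Left as it stands, this step's 51.2 kcal/mol at B3LYP-D3(BJ)/def2-SVP lies 2.7 kcal/mol from its barrier at ωB97M-V/def2-TZVP; adding the median gives 55.0 kcal/mol and leaves 1.1 kcal/mol: within the allowance. This step is one of the 99 steps counted.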